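`[CuH:1]<-1<-2(<-[P:3](C(C)C)(C(C)C)CC[P]1(C(C)C)C(C)C)<-[CH:2]([C@]1(CC[C@@]3(O1)OC(C=C3C)=O)C)=[CH2:4]2`

Start with what stays the same on both sides of this step: Cu1 keeps its pair of phosphorus atoms, one of them P3, and the spiro ring system with its unsaturated lactone comes through with every ring intact. Here is the step. `[CuH:1]<-1<-2(<-[P:3](C(C)C)(C(C)C)CC[P]1(C(C)C)C(C)C)<-[CH:2]([C@]1(CC[C@@]3(O1)OC(C=C3C)=O)C)=[CH2:4]2>>[Cu:1]<-1([C@@H:2]([CH3:4])[C@@]2(O[C@@]3(OC(=O)C=C3C)CC2)C)<-[P:3](C(C)C)(C(C)C)CC[P]1(C(C)C)C(C)C`. The step is the shift of a hydride from copper to the end carbon of a bound alkene. You can read that hydride as H1 and that alkene as C2-C4, with C4 as its bare methylene end, while C2 carries the ring system through a ring carbon that also bears a methyl group.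

What sits on the metal? In the starting complex Cu1 bears bis(diisopropylphosphino)ethane, and the drawing also puts H1, C2 and C4 on Cu1. Which atoms move? As the drawing has it, C4-H1 forms while Cu1-H1 and Cu1-C4 break. Now read the product side of the drawing: C4 has become a methyl group, and C2 holds Cu1 as an alkyl carbon. The neural network potential OrbMol v2 produced both energies and geometries; OrbMol v2 imitates ωB97M-V/def2-TZVPD, and a small network taught at this level on like steps corrected both geometries and energies. Next come the matters the drawing leaves open.

Which way does the hydride add? The direction of addition was fixed by the drawing and not chosen by the calculation, and the direction with Cu1 on C4 is not part of this account. Could some other group of the molecule react instead? No other reactive group of the molecule was examined. Which spin state do you take? All three points were treated with paired spins, as a singlet. Is zero-point energy in the figures? Electronic energies hold no zero-point energy, and a hydrogen moves in this step.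

Now walk through the shape, and follow the hydrogen first. Cu1-H1 is 1.58 Å at the outset and 1.60 Å at the top. At the top C4-H1 is 1.72 Å, at the finish 1.09 Å. Then turn to the carbon that receives it. At the outset Cu1-C4 is 2.10 Å, at the top 2.09 Å, at the finish 2.92 Å. What happens to the alkene itself? At the outset C2-C4 is 1.37 Å, at the top 1.42 Å, at the finish 1.53 Å. What ties the metal to the organic chain once the hydrogen has moved? At the finish Cu1-C2 is 2.01 Å. And the phosphorus atom you met at the beginning? Cu1-P3 is 2.30 Å at the top and 2.28 Å at the finish.

Now turn to the energies. Gas-phase electronic energy is meant, measured from the starting form. This step asks you to climb a 4.4 kcal/mol barrier. One initial conformer stands behind the barrier. Where does the path end? Counted from the start, the final form is 23.0 kcal/mol lower. The alkyl form then sits behind a return barrier of 27.4 kcal/mol.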